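A para-methylphenyl ring sits on the ketone carbon and a silyl group on the enol oxygen of the reactant in `Cc1ccc([C:6](=[O:5])/[CH:1]=[CH:9]\[O:7][SiH3:2])cc1>>Cc1ccc(/[C:6]([O:5][SiH3:2])=[CH:1]/[CH:9]=[O:7])cc1`. As drawn, from left to right, this step is a 1,5-shift of a silyl group between the two oxygens of a silyl enol ether of a 1,3-dicarbonyl compound. C6, the ketone carbon, has a double bond to O5 and a single bond to C1. C1 and C9 each carry one hydrogen and are joined by a double bond, with C6 and O7 cis across it. O7 links C9 to Si2, a silicon atom bearing three hydrogens. The product is an aldehyde: C9 carries one hydrogen and a double bond to O7, and a single bond joins it to C1. Si2 passes from O7 to O5: the O7-Si2 bond breaks and the O5-Si2 bond forms. In the same step, C6-C1 rises to a double bond, C9-O7 rises to a double bond, O5-C6 drops to a single bond and C1-C9 drops to a single bond. The product has O5 and C9 cis across the C6-C1 double bond. The zero of every barrier is the reactant at its lowest located minimum; a solvent model enters by single points alone, on the geometries optimised in the gas phase; the level is B3LYP-D3(BJ)/def2-SVP throughout, and the kind of energy is electronic. This step's barrier stands at 3.8 kcal/mol in a conductor-like polarizable continuum model of acetonitrile and at 3.7 kcal/mol in the SMD (solvation model based on density) continuum model of acetonitrile, and the shift is -0.1 kcal/mol. Among the steps counted for the class, 171 in all, the median of the shifts is -0.2 kcal/mol, and -0.3 kcal/mol to -0.2 kcal/mol is the span of eight in ten; this step is one of the counted; it lies above that span. If a further step of this class is in question, take 0.2 kcal/mol off its barrier in the conductor-like model of acetonitrile to estimate the one in the SMD model of acetonitrile; that estimate has a margin of 0.1 kcal/mol (so far does the span reach from its median); the margin tells how well the one model's barrier can stand in for the other's, nothing on either model's accuracy. Worked through for this step, 3.8 kcal/mol less 0.2 kcal/mol equals 3.6 kcal/mol; in the SMD model of acetonitrile the calculation finds 3.7 kcal/mol, a distance of 0.1 kcal/mol, inside the margin; the barrier in the conductor-like model of acetonitrile, left as it is, lies just as far from the value computed in the SMD model of acetonitrile, 0.1 kcal/mol; a step past the span's end nearer the median may still be inside the margin, which goes by the longer side.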